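Start with the groups on the atoms that react, and read them off the drawing: `CC(=O)[N-:8]/[N+:9](C)=[N:6]/C.C/[CH:7]=[CH:4]/CC#N>>CC(=O)[N:8]1[N:9](C)[N:6](C)[C@H:4](CC#N)[C@H:7]1C`. As drawn, from left to right, this step is a 1,3-dipolar cycloaddition of an azimine to an alkene. Which atoms of the azimine take part, and what do they carry? You have three nitrogens in a chain. N8 carries an acetyl group and the formal negative charge. N9, in the middle, carries a methyl group and the formal positive charge. N6 carries a methyl group and has a double bond to N9. And the alkene? It is drawn trans, and each of its carbons has one hydrogen. C7 carries a methyl group. C4 carries a methylene carbon, which in turn bears the cyano group. Which bonds change? Two bonds form: N6-C4 and N8-C7. N6-N9 drops to a single bond, and C4-C7 drops to a single bond. What do you get? The product is a five-membered ring of three nitrogens and two carbons, with no formal charges, and C4 and C7 are now stereocentres. As its zero a barrier has the separated molecules; all barriers rest on electronic energies from B3LYP-D3(BJ)/def2-SVP; nothing was optimised in a solvent model: the gas-phase geometries are kept, and the energy in such a model is computed on them as they are. From a conductor-like polarizable continuum model of acetonitrile to the SMD (solvation model based on density) continuum model of acetonitrile this step's barrier goes from 9.2 kcal/mol to 8.9 kcal/mol, and the shift is -0.3 kcal/mol. Across the 224 steps counted in this class, the shift of the barrier has -0.7 kcal/mol as its median and -1.2 kcal/mol to -0.3 kcal/mol as the span of eight in ten; this step, itself counted, lies at the upper edge of that span. If a further step of this class is in question, the class's rule gives that step's barrier in the SMD model of acetonitrile as the one in the conductor-like model of acetonitrile less 0.7 kcal/mol; the margin that goes with the estimate is 0.5 kcal/mol, the farthest that the span runs from its median; the margin tells how well the one model's barrier can stand in for the other's, nothing on either model's accuracy; at 0.5 kcal/mol the margin is over half of the median's 0.7 kcal/mol: the rule says which way the barrier shifts rather than how far. Carried out on this step, the rule gives 9.2 kcal/mol less 0.7 kcal/mol, that is 8.5 kcal/mol; the barrier computed in the SMD model of acetonitrile is 8.9 kcal/mol; the gap, 0.4 kcal/mol, lies inside the margin; without the 0.7 kcal/mol of the rule the gap is 0.3 kcal/mol, the smaller of the two: here the 0.7 kcal/mol takes the estimate further off. On the same geometries the more reliable ωB97M-V/def2-TZVP puts this step's gas-phase barrier 7.6 kcal/mol higher than B3LYP-D3(BJ)/def2-SVP does.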